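In the reaction `[CH2:2]=[O+:6][O-:4].C1CC([CH:9]=[CH2:7])C1>>C1CC([C@H:9]2[CH2:2][O:6][O:4][CH2:7]2)C1`, a cyclobutyl group sits on C9 of the alkene `[CH2:7]=[CH:9]C1CCC1`, and C7, the other alkene carbon, is a terminal methylene. The partner `[CH2:2]=[O+:6][O-:4]` has a methylene carbon, C2, double-bonded to O6, which carries a formal positive charge, and the terminal O4 carries a formal negative charge. As drawn, from left to right, this step is a 1,3-dipolar cycloaddition of a carbonyl oxide to an alkene. The product `C1CC([CH:9]2[CH2:2][O:6][O:4][CH2:7]2)C1` is one molecule, a five-membered ring with two adjacent oxygen atoms and a cyclobutyl group as its substituent. Each end of the partner bonds to one alkene carbon: the new C2-C9 bond joins the carbon end to the carbon bearing the cyclobutyl group, and the new O4-C7 bond joins the oxygen end to the methylene carbon. The C2-O6 double bond drops to a single bond, and the C9-C7 double bond drops to a single bond. The formal charges on O6 and O4 are gone on the product side. Everything here is at B3LYP-D3(BJ)/def2-SVP in the gas phase, the geometries and harmonic frequencies too; both reaction energies are taken between the separate, relaxed molecules of the two sides, the reactant side's energy being taken off the product side's; the class is one in which two molecules become one; free energies are for ideal gases at 298.15 K, each species at 1 atm. For this step the calculation gives a reaction energy of -67.3 kcal/mol in electronic energy and of -49.3 kcal/mol in free energy: its correction is +18.0 kcal/mol. By itself the entropy term is +13.8 kcal/mol: of two molecules' translation and rotation only one molecule's is left in the product; zero-point energy and thermal enthalpy make up the other +4.2 kcal/mol of the correction. Over 22,021 computed steps of every class in which two molecules become one (up to 28 non-hydrogen atoms), the middle one of the corrections is +18.1 kcal/mol; four in five stay between +16.1 kcal/mol and +19.7 kcal/mol; so a step of no known class is estimated by its electronic reaction energy plus 18.1 kcal/mol, with 2.0 kcal/mol as the margin. That count is mostly of cycloadditions, though, and a whole class of any kind can lie outside its margin, often at about 15 kcal/mol. Set apart as this class, 241 counted steps show a median correction of +17.9 kcal/mol, with +17.2 kcal/mol to +18.6 kcal/mol for four in five; the step told here stands inside that range. The reaction energy in free energy of a further step of this class is estimated by its electronic reaction energy plus 17.9 kcal/mol, the margin being 0.7 kcal/mol, as far as that range reaches from the median; neither margin says how accurate a reaction energy is at this level: each measures the spread of the correction. The coarser rule, worked on this step, gives -49.2 kcal/mol where the calculation has -49.3 kcal/mol: 0.1 kcal/mol apart, inside the coarser rule's margin of 2.0 kcal/mol. With the class's median instead, -67.3 kcal/mol plus 17.9 kcal/mol makes -49.4 kcal/mol, 0.1 kcal/mol away from the computed -49.3 kcal/mol, inside the class's margin of 0.7 kcal/mol; on this step neither rule is the closer.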